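`C/[CH:6]=[N+:2](/C)[O-:4].C[C:9]#[C:3]C1CCC1`

The nitrone `C/[CH:6]=[N+:2](/C)[O-:4]` carries a methyl group on C6 and a methyl group on N2, with O4 attached to N2. N2 bears the formal positive charge and O4 the formal negative charge. This partner stands unchanged in all four members. The other partner is an alkyne with a methyl group on C9 and, on C3, the group that varies. In the cyclobutyl member it is `C[C:9]#[C:3]C1CCC1`, where C3 is joined directly to a carbon of a four-membered ring.

What happens to these two molecules? The cyclobutyl member, drawn as a whole, is `C/[CH:6]=[N+:2](/C)[O-:4].C[C:9]#[C:3]C1CCC1>>C[C@H:6]1[N:2](C)[O:4][C:3](C2CCC2)=[C:9]1C`. C6-C9 forms and O4-C3 forms, and the reacting atoms N2, O4, C3, C9 and C6 make up a ring of five atoms at the transition state. C6-N2 drops to a single bond, and the triple bond of the alkyne is drawn as a double bond in the product. The same two bonds form in all four members.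

What differs, and where does it sit? The group on C3 changes, and C3 is the atom that O4 attaches to. C9 and C6 keep their methyl groups throughout. In the acetoxymethyl member the alkyne is `C[C:9]#[C:3]COC(C)=O`, where a methylene links C3 to the oxygen of the ester group. In the propyl member it is `C[C:9]#[C:3]CCC`, with an unbranched chain of three carbons on C3. In the isopropyl member it is `C[C:9]#[C:3]C(C)C`, where the carbon on C3 bears two methyl groups. As drawn, the members fall into two pairs. Acetoxymethyl and propyl attach to C3 through a methylene, while cyclobutyl and isopropyl attach through a carbon that bears two further carbons and one hydrogen.

What should the group on C3 do to the barrier? The forecaster reasoned that the nitrone was the electron-rich partner and that a pull of density from the alkyne would lower the barrier. It expected the inductive pull of the ester oxygen to make the alkyne a better acceptor and to give the acetoxymethyl member the lowest barrier. The forecaster thought that the other three groups were simple alkyl donors. It reasoned that branching at the carbon bonded to C3 would decide among them. It expected propyl to be the easiest of the three because the unbranched chain could rotate away from the incoming dipole. It reasoned that the cyclobutyl ring would tie its methylenes back and that the freely rotating methyls of isopropyl would splay toward the transition state. It expected the highest barrier for isopropyl, with cyclobutyl just below it.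

How high are the four barriers? Before an energy can stand here, its terms must be fixed: unless the sentence names something else, read every energy as electronic energy at ωB97M-V/def2-TZVP on geometries from B3LYP-D3(BJ)/def2-SVP in the gas phase and every barrier as measured from the separated molecules. The blind forecast that the barriers would rise in the order the acetoxymethyl member, the propyl member, the cyclobutyl member and the isopropyl member holds as far as the calculation tells them apart: in rising order of the barrier in electronic energy above the separated molecules at ωB97M-V/def2-TZVP//B3LYP-D3(BJ)/def2-SVP in the gas phase: the acetoxymethyl member, 14.4 kcal/mol; the cyclobutyl member, 16.2 kcal/mol, and the isopropyl member, 16.2 kcal/mol, and the propyl member, 16.8 kcal/mol, about the same. The width of the whole series comes to a range of 2.4 kcal/mol between the lowest and the highest value of the barrier in electronic energy above the separated molecules at ωB97M-V/def2-TZVP//B3LYP-D3(BJ)/def2-SVP in the gas phase in the series. For the method that supplied the geometries, the counterpart is a range of 2.9 kcal/mol between the lowest and the highest value of the barrier in electronic energy above the separated molecules at B3LYP-D3(BJ)/def2-SVP in the gas phase in the series.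

Does the energy of the whole reaction move from member to member? For the cyclobutyl group the computed figure is a reaction energy for the cyclobutyl member of -48.0 kcal/mol in electronic energy between the separate, relaxed molecules of the two sides at ωB97M-V/def2-TZVP//B3LYP-D3(BJ)/def2-SVP in the gas phase. Closing the ring with the acetoxymethyl group on C3 gives a reaction energy for the acetoxymethyl member of -49.0 kcal/mol in electronic energy between the separate, relaxed molecules of the two sides at ωB97M-V/def2-TZVP//B3LYP-D3(BJ)/def2-SVP in the gas phase. With the isopropyl group the calculation reaches a reaction energy for the isopropyl member of -48.0 kcal/mol in electronic energy between the separate, relaxed molecules of the two sides at ωB97M-V/def2-TZVP//B3LYP-D3(BJ)/def2-SVP in the gas phase. The propyl chain has a reaction energy for the propyl member of -48.0 kcal/mol in electronic energy between the separate, relaxed molecules of the two sides at ωB97M-V/def2-TZVP//B3LYP-D3(BJ)/def2-SVP in the gas phase.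

How far has the reaction come at the saddle point? The measure here is the bond order, and bond orders are Wiberg bond orders in the IAO basis, at B3LYP-D3(BJ)/def2-SVP. The transition state is early in all four members. On average the two forming bonds stand at 32% of their change in bond order at the transition state of the cyclobutyl member, and on average the two forming bonds stand at 32% of their change in bond order at the transition state of the acetoxymethyl member. On average the two forming bonds stand at 31% of their change in bond order at the transition state of the isopropyl member, and on average the two forming bonds stand at 31% of their change in bond order at the transition state of the propyl member.

Where do the two forming bonds stand in space at that point? The optimised structures have 2.17 Å for C6-C9 and 2.17 Å for O4-C3 at the transition state of the cyclobutyl member and 2.17 Å for C6-C9 and 2.14 Å for O4-C3 at the transition state of the acetoxymethyl member. The other two members have 2.19 Å for C6-C9 and 2.16 Å for O4-C3 at the transition state of the isopropyl member and 2.19 Å for C6-C9 and 2.15 Å for O4-C3 at the transition state of the propyl member.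

How evenly do the two bonds change? The calculation assigns a synchronicity of 0.89 at the transition state of the cyclobutyl member and a synchronicity of 0.90 at the transition state of the acetoxymethyl member. For the remaining two members it assigns a synchronicity of 0.91 at the transition state of the isopropyl member and a synchronicity of 0.92 at the transition state of the propyl member.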